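`Fc1ccccc1[C:3]#[N+:4][S-:8].COC[C:9]#[CH:5]>>COC[c:9]1[s:8][n:4][c:3](-c2ccccc2F)[cH:5]1`

`Fc1ccccc1[C:3]#[N+:4][S-:8].c1csc([C:9]#[CH:5])c1>>Fc1ccccc1-[c:3]1[n:4][s:8][c:9](-c2cccs2)[cH:5]1`

The two reactions drawn here belong to one class: read from left to right, each is a 1,3-dipolar cycloaddition of a nitrile sulfide to an alkyne.

In both reactions the nitrile sulfide is the same molecule: C3 carries a fluorophenyl ring, with fluorine on the ring carbon adjacent to the point of attachment, and is triple-bonded to N4, which is bonded to S8. N4 bears the formal positive charge and S8 the formal negative one. The partner in each case is a terminal alkyne, with hydrogen on C5 and the varied group on C9. Two bonds form in the methoxymethyl member and the 2-thienyl member alike: C3-C5 and S8-C9 are the new bonds, and they join the two ends of the nitrile sulfide across the alkyne. No bond breaks as drawn: C3-N4 and C5-C9, triple in the reactants, stand as ring bonds in the products.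

The one group that is changed sits directly on C9, an atom at which a new bond forms. In the methoxymethyl member it is a methylene carbon carrying a methoxy group. In the 2-thienyl member it is a thiophene ring, bonded to C9 through the ring carbon next to its sulfur.

Each product is an isothiazole, a five-membered ring with sulfur and nitrogen bonded to each other. In it the fluorophenyl ring stands on C3, hydrogen on C5, and the varied group on C9, which is bonded to S8.

Which barrier is the lower is said only for gaps over 1.0 kcal/mol; a barrier means, for both members, the height above the separated molecules; both media are asked on one set of geometries, optimised in the gas phase; the numbers compared are electronic energies at B3LYP-D3(BJ)/def2-SVP.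

In the gas phase, the methoxymethyl member has a barrier of 5.5 kcal/mol and the 2-thienyl member one of 7.1 kcal/mol: the methoxymethyl member has the lower one, by 1.6 kcal/mol.

In a conductor-like polarizable continuum model of toluene the calculation gives 6.7 kcal/mol for the methoxymethyl member and 8.3 kcal/mol for the 2-thienyl member; between the two lies a gap of 1.6 kcal/mol, the methoxymethyl member being the lower.

Set against the gas phase, the conductor-like model of toluene moves the methoxymethyl member's barrier by +1.2 kcal/mol and the 2-thienyl member's by +1.2 kcal/mol: taken as the 2-thienyl member's barrier less the methoxymethyl member's, the gap is +1.6 kcal/mol before the change and after, no move to the tenth.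

Taking the counted pairs of the class together, 312 pairs of 247 reactions, by size, the median move is 1.2 kcal/mol for a barrier and 0.1 kcal/mol for a gap, and eight gaps of ten move by 0.3 kcal/mol or less; of the 99 pairs whose gap is called in the gas phase, the order is kept in the conductor-like model of toluene by 91, turned round by none and too close to call for 8; this pair is one of those counted.

Should a further pair of this class come up, carry the gap over from the gas phase to the conductor-like model of toluene unchanged and allow 0.3 kcal/mol, which covers eight cases of ten; the barriers themselves move at least twice as far: 1.2 kcal/mol in the median against 0.1 kcal/mol; none of these numbers says how accurate the continuum model is.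

This pair's own move of the gap, 0.0 kcal/mol, lies within the 0.3 kcal/mol of eight in ten; the pair's order holds: the methoxymethyl member has the lower barrier in the gas phase and in the conductor-like model of toluene.

How often such an estimate holds was counted on some computed cases of the class; for further cases it may hold less often.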